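`O=[C:3]1[C@H:4]2C[C@H](c3cccs3)[C@H:5]([CH:9]=[CH:1]2)[O:7]1`

Two bonds have to break here, C4-C3 and C5-O7, and the step as drawn is `O=[C:3]1[C@H:4]2C[C@H](c3cccs3)[C@H:5]([CH:9]=[CH:1]2)[O:7]1>>O=[C:3]=[O:7].c1csc([C@H]2C[CH:4]=[CH:1][CH:9]=[CH:5]2)c1`. No new bond joins atoms that were apart in the reactant. What has to be made is multiple bonding between atoms already linked: C4-C1 rises to a double bond, C9-C5 rises to a double bond and O7-C3 rises to a double bond, while C1-C9 drops to a single bond.

As drawn, from left to right, this step is a retro-Diels-Alder loss of carbon dioxide from the bicyclic adduct of a 2-pyrone and an alkene.

In `O=[C:3]1[O:7][C@H:5]2[CH:9]=[CH:1][C@@H:4]1C[C@@H]2c1cccs1` the atoms C3 and O7 form a bridge between C4 and C5. A second link between these two carbons runs through C1 and C9. The third runs through a methylene carbon and the carbon that bears the thienyl group, and that carbon is bonded to C5. When the bridge leaves as `O=C=O`, the remaining molecule `[CH:1]1=[CH:4]C[C@H](c2cccs2)[CH:5]=[CH:9]1` keeps a six-membered carbon ring, made up of C4, C1, C9, C5 and the two carbons of the third link. The thienyl group stays on that ring.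

The saddle point and the minima on both sides were optimised at B3LYP-D3(BJ)/def2-SVP, in the gas phase; every other level here is a single point on those geometries. How high is the saddle point above the reactant? How far does that figure differ from level to level, and on which side of zero does the reaction energy lie at each one?

For the energies, unless the sentence names something else, read every energy as electronic energy at B3LYP-D3(BJ)/def2-SVP in the gas phase and every barrier as measured from the reactant at its lowest located minimum. The calculation gives the step a 32.1 kcal/mol barrier at B3LYP-D3(BJ)/def2-SVP in the gas phase, in electronic energy, above the reactant at its lowest located minimum. The first single point leaves out the dispersion term and keeps the basis set, and it yields a 32.0 kcal/mol barrier at B3LYP/def2-SVP//B3LYP-D3(BJ)/def2-SVP in the gas phase, in electronic energy, above the reactant at its lowest located minimum. A change of basis set on the same structures brings a 29.3 kcal/mol barrier at B3LYP-D3(BJ)/def2-TZVP//B3LYP-D3(BJ)/def2-SVP in the gas phase, in electronic energy, above the reactant at its lowest located minimum. The remaining single point, with another functional and another basis set, comes to a 41.4 kcal/mol barrier at M06-2X/6-31G(d)//B3LYP-D3(BJ)/def2-SVP in the gas phase, in electronic energy, above the reactant at its lowest located minimum.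

Now the two sides of the step, in the same order of levels. The calculation arrives at a reaction energy of -2.2 kcal/mol at B3LYP-D3(BJ)/def2-SVP in the gas phase, in electronic energy, between the separate, relaxed molecules of the two sides. Next stands a reaction energy of -8.8 kcal/mol at B3LYP/def2-SVP//B3LYP-D3(BJ)/def2-SVP in the gas phase, in electronic energy, between the separate, relaxed molecules of the two sides. Then comes a reaction energy of -8.6 kcal/mol at B3LYP-D3(BJ)/def2-TZVP//B3LYP-D3(BJ)/def2-SVP in the gas phase, in electronic energy, between the separate, relaxed molecules of the two sides. The series closes with a reaction energy of 4.0 kcal/mol at M06-2X/6-31G(d)//B3LYP-D3(BJ)/def2-SVP in the gas phase, in electronic energy, between the separate, relaxed molecules of the two sides.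

What separates each single point from the level of the geometry, barrier by barrier? The dispersion term comes up for comparison here: at B3LYP-D3(BJ)/def2-SVP, in electronic energy, the D3(BJ) dispersion term moves the barrier, counted from the reactant at its lowest located minimum, by 0.1 kcal/mol: the two values count as about the same. The next comparison concerns the second basis set: set against B3LYP-D3(BJ)/def2-SVP, B3LYP-D3(BJ)/def2-TZVP//B3LYP-D3(BJ)/def2-SVP lowers the barrier, counted from the reactant at its lowest located minimum, by 2.8 kcal/mol; both barriers are in electronic energy in the gas phase. The remaining comparison concerns the other functional and its basis set: set against B3LYP-D3(BJ)/def2-SVP, M06-2X/6-31G(d)//B3LYP-D3(BJ)/def2-SVP raises the barrier, counted from the reactant at its lowest located minimum, by 9.3 kcal/mol; both barriers are in electronic energy in the gas phase. Outside that comparison, ωB97M-V/def2-TZVP, which benchmarks usually find more accurate, gives this step a barrier of 39.0 kcal/mol and a reaction energy of -1.2 kcal/mol on the same geometries.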